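`CC(C)[CH2:6][C:9][N:8](C)C`

How high is the barrier when H6 leaves C6 for C9, and what does the saddle point of that shift look like?

The reaction as drawn is `CC(C)[CH2:6][C:9][N:8](C)C>>CC(C)/[CH:6]=[CH:9]/[N:8](C)C`. The step drawn here, read from left to right, is a 1,2-shift of hydrogen in a singlet carbene.

Start with the drawn atoms. In the reactant, C9 is the carbene centre, bonded to C6 and to N8, and N8 carries two methyl groups. C6 bears H6, a second hydrogen and an isopropyl group. In the product, C9 has gained H6. One bond forms and one breaks: H6-C9 forms and H6-C6 breaks. C6-C9 rises to a double bond. C9-N8 is drawn single on both sides.

Three questions are open. Where does H6 stand at the transition state? How far have the bonds changed there? Which way does charge shift as H6 travels?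

The two ends of the path give the reference lengths, H6-C6 measuring 1.11 Å at the reactant end of the path and H6-C9 measuring 1.10 Å at the product end of the path. The optimised saddle structure has 1.29 Å for H6-C9 and 1.37 Å for H6-C6 at the transition state.

By bond order is meant the Wiberg bond order in the IAO basis, by charge the IAO charge, at B3LYP-D3(BJ)/def2-SVP. The two bonds to H6 come out with H6-C9 with a bond order of 0.50 at the transition state and H6-C6 with a bond order of 0.41. As for progress, H6-C9 has made 52% of its change in bond order, and H6-C6 has made 55% of its change in bond order. The two forming and breaking bonds have made 54% of their change in bond order on average. The heavy-atom framework at this point has C6-C9 with a bond order of 1.43 and C9-N8 with a bond order of 1.31.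

Now the charges, atom by atom. The travelling hydrogen appears as H6 with a charge of 0.12 e at the reactant end of the path and H6 with a charge of 0.21 e at the transition state. The carbon it departs from appears as C6 with a charge of -0.25 e at the reactant end of the path and C6 with a charge of -0.17 e at the transition state. The carbon that receives it appears as C9 with a charge of -0.20 e at the reactant end of the path and C9 with a charge of -0.24 e at the transition state.

Where between reactant and product does this structure lie? The saddle point is central, and the path has a single stage.

That leaves the energies. The setting, unless another is named: free energy (harmonic, 1 atm), ωB97M-V/def2-TZVP//B3LYP-D3(BJ)/def2-SVP, the gas phase, with a barrier measured from the reactant at its lowest located minimum. How high is the saddle point? The calculation gives a 28.8 kcal/mol barrier in free energy (harmonic, 1 atm) above the reactant at its lowest located minimum at ωB97M-V/def2-TZVP//B3LYP-D3(BJ)/def2-SVP in the gas phase. Where does the step end? The computed profile closes with a -29.3 kcal/mol reaction energy in free energy (harmonic, 1 atm) between the reactant and the product, each at its lowest located minimum at ωB97M-V/def2-TZVP//B3LYP-D3(BJ)/def2-SVP in the gas phase.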